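Which bonds change in these two reactions, and how do I read what the calculation says about each of them?

Begin with the bonds that form or break in each reaction, and read them off the drawings: the first reaction is `C[C:12](C)=[CH2:5].N[CH:10]=[O:1]>>C[C:12]1(C)[C@@H:10](N)[O:1][CH2:5]1`, and the second reaction is `C=[CH:8]CC1C=C1.N=[C:7]=[NH:3]>>[H]/N=[C:7](/[NH2:3])[C:8](=C)CC1C=C1`.

Start on the left of the first reaction, with an alkene and formamide. The alkene carries two methyl groups on C12, and C5 is its methylene end. Formamide carries an amino group on C10, and C10 is joined to O1 by a double bond. Two new bonds are drawn on the right: C12-C10 forms and C5-O1 forms. In the same step, C12-C5 drops to a single bond and C10-O1 drops to a single bond. Walk round the product and you meet a ring: C12 is joined to C10, C10 to O1, O1 to C5, and C5 to C12. The product is an oxetane, a ring of four atoms with one oxygen in it. The methyl groups stay on C12, and the amino group stays on C10. What is there at the end that was missing at the start? A ring, and a stereocentre at C10, drawn with one configuration. The hydrogens of the first reaction sit on the methyl groups, on the methylene end, on the amino group and on the amide carbon, and every one of them stays on the atom it started on.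

Now the second reaction. Its left side holds a hydrocarbon and a carbodiimide. The hydrocarbon has a terminal alkene whose inner carbon, C8, bears the hydrogen H8. C8 is tied through a methylene group to a cyclopropene ring, a three-membered ring with a double bond of its own. The carbodiimide has a central carbon, C7, with a double bond to each of its nitrogens, and each nitrogen bears one hydrogen; N3 is one of these nitrogens. Here one bond breaks and two form: C8-H8 breaks, C7-C8 forms and N3-H8 forms. In the same step, C7-N3 drops to a single bond. Read atom by atom, H8 moves from C8 to N3, and C7 takes the place on C8 that H8 held. The product is an amidine: C7 carries N3 as an amino group, keeps its double bond to the other nitrogen, and is joined to C8. The terminal double bond at C8 is still there on the right, and so is the cyclopropene ring, both as they stood on the left. The hydrogens of the second reaction sit along the chain, on the ring and on the nitrogens, and H8 is the one that changes its atom.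

The two drawings also share a shape. In both reactions the reacting atoms form a ring of four atoms at the transition state. The first reaction keeps that ring in its product, as the oxetane. The second reaction opens it: its product holds no new ring, and the one ring in it is the three-membered ring it started with. Each reaction makes one new carbon-carbon bond. The other new bond joins carbon to oxygen in the first reaction and nitrogen to hydrogen in the second. Now lay the two reactions side by side: one or more of the bonds that form or break in the second reaction end at a hydrogen atom, in the first reaction none does; both start from two molecules and end as one; the two are paired because their electronic barriers lie within 5.0 kcal/mol, their heavy atoms within three, they share no molecule and are not of one class.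

All barriers here stand at ωB97M-V/def2-TZVP on geometries from B3LYP-D3(BJ)/def2-SVP in the gas phase; each barrier is counted from the separated molecules. Zero-point and thermal terms come from a frequency calculation at B3LYP-D3(BJ)/def2-SVP, at 298.15 K.

The first reaction's barrier in kcal/mol: electronic energy 62.1; with zero-point energy 62.9; enthalpy 62.1; free energy (harmonic, 1 atm) 74.6; free energy (low modes after Grimme, 1 M) 72.8. From electronic energy to free energy, the second reaction's barrier in kcal/mol reads 62.2 (electronic energy), 61.6 (zero-point energy added), 60.5 (enthalpy), 73.6 (free energy, harmonic, 1 atm), 71.7 (free energy, low modes after Grimme, 1 M).

Moving the standard state from 1 atm to 1 M lowers both free-energy barriers by 1.9 kcal/mol at 298.15 K (RT ln 24.46): in each reaction two molecules become one saddle point. What is left of the last step once the standard state is set aside, about +0.1 in the first reaction and about +0.1 kcal/mol in the second, is the low modes' treatment after Grimme.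

The two barriers, within 1.0 kcal/mol of each other in electronic energy, lie 1.1 kcal/mol apart in free energy (low modes after Grimme, 1 M), the first reaction's the higher. Step by step, the first reaction's barrier less the second's changes by +1.4 with zero-point energy, by +0.3 on the way to enthalpy, by -0.6 on the way to free energy and by +0.1 kcal/mol in the last step: together +1.2 kcal/mol, from -0.1 kcal/mol in electronic energy to +1.1 kcal/mol in free energy (low modes after Grimme, 1 M); a plus raises the first reaction's barrier against the second's. Of the four steps zero-point energy moves the gap most; that step leads in 57 of every 100 pairs of this kind (a hydrogen at the changing bonds in one reaction alone; both from two molecules to one) chosen as this one is, computed alike, in which one step leads at all; the parts of zero-point energy and of the step to free energy have opposite signs. Adding zero-point energy moves the second reaction's barrier by -0.6 and the first reaction's by +0.8 kcal/mol: the second reaction's step is the lower.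

In the second reaction, C8-H8 breaks at the inner carbon of the terminal alkene, the same carbon that takes up the new bond to C7.

The drawings show eleven bonds to hydrogen at the start of the first reaction and ten at the start of the second. The first reaction has eleven modes above 2,500 cm-1 in the two separate molecules and eleven at the saddle point; the second has ten and nine; in both the first count equals the number of bonds to hydrogen atoms; the second reaction has one such mode fewer at its saddle point and one bond to hydrogen that breaks, C8-H8; the first reaction has none fewer and none that breaks. The modes above 2,500 cm-1 move the first reaction's barrier by -0.3 and the second's by -4.7 kcal/mol: the second reaction's part is the lower; all other modes together move the first's by +1.1 and the second's by +4.1 kcal/mol. As in 67 of 100 pairs of this kind, the reaction with a hydrogen among the atoms whose bonds form or break has the lower zero-point step; this share is counted over all pairs of the kind, and asks only which zero-point step is the lower. In the second reaction one stretch of a bond to hydrogen, a mode above 2,500 cm-1, is there in the two separate molecules and not at the saddle point: that of the bond that breaks; its zero-point energy comes off the barrier; the modes above 2,500 cm-1 put 4.4 kcal/mol between the two zero-point steps, and all other modes together close 3.0 kcal/mol of that gap again.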